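`CC(=O)[C@H:5]([CH2:2]C(F)(F)F)[O:9][CH:3]=[O:1]>>CC(=O)/[CH:5]=[CH:2]/C(F)(F)F.[O:9]=[CH:3][OH:1]`

`CC(=O)[C@H:5]([CH2:2]c1ccccc1)[O:9][CH:3]=[O:1]>>CC(=O)/[CH:5]=[CH:2]/c1ccccc1.[O:9]=[CH:3][OH:1]`

Read from left to right, both reactions drawn here are of one class: each is an ester pyrolysis (syn elimination of an acid from a carboxylic or carbonic ester).

One change separates the two drawings: the group on C2 is a trifluoromethyl group in the trifluoromethyl member and a phenyl group in the phenyl member. Everything else is shared. Each reactant is a formate ester of a ketone. C5, a stereocentre in both reactants, carries the acetyl group, a hydrogen and O9. O9 is bonded to the formyl carbon C3, whose carbonyl oxygen is O1. C2 is a methylene carbon bonded to C5 and to the changed group, and H2 is one of its two hydrogens.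

In both reactions H2-O1 forms and H2-C2 breaks, and in the same step C5-O9 breaks. C2-C5 rises to a double bond, O9-C3 rises to a double bond, and C3-O1 drops to a single bond. The reacting atoms O1, C3, O9, C5, C2 and H2 form a ring of six atoms at the transition state. The changed group sits directly on a reacting atom, C2, the carbon that gives up H2. No bond of the group itself forms or breaks.

The products are formic acid, with the former H2 on O1, and an enone, drawn with the acetyl group and the changed group trans across C2-C5.

Gaps of 1.0 kcal/mol or less are left uncalled; each structure is the one optimised at B3LYP-D3(BJ)/def2-SVP, whatever the level of its energy; either member's barrier starts from the reactant at its lowest located minimum; all barriers here are electronic energies in the gas phase.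

The trifluoromethyl member's barrier stands at 46.8 kcal/mol and the phenyl member's at 45.3 kcal/mol at B3LYP-D3(BJ)/def2-SVP; between the two lies a gap of 1.5 kcal/mol, the phenyl member being the lower.

At B3LYP-D3(BJ)/def2-TZVP the barrier is 46.4 kcal/mol for the trifluoromethyl member and 45.1 kcal/mol for the phenyl member: the phenyl member has the lower barrier, by 1.3 kcal/mol.

Going from B3LYP-D3(BJ)/def2-SVP to B3LYP-D3(BJ)/def2-TZVP, the barrier of the trifluoromethyl member moves by -0.4 kcal/mol, that of the phenyl member by -0.2 kcal/mol; with its sign, as the phenyl member's barrier less the trifluoromethyl member's, the gap reads -1.5 kcal/mol and then -1.3 kcal/mol: a move of 0.2 kcal/mol.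

Among 204 counted pairs that 220 reactions of the class form, barriers move by 1.0 kcal/mol in the median, gaps by 0.5 kcal/mol, each taken without its sign; in eight of ten pairs the gap moves by 1.2 kcal/mol at most; the order that is called at B3LYP-D3(BJ)/def2-SVP, in 146 pairs, stands at B3LYP-D3(BJ)/def2-TZVP in 132, is turned round in none and is too close to call in 14; the class's count takes in this pair too.

With a further pair of the class in view, the gap at B3LYP-D3(BJ)/def2-SVP carries over to B3LYP-D3(BJ)/def2-TZVP as it is, within 1.2 kcal/mol in eight cases of ten; the barriers themselves move at least twice as far: 1.0 kcal/mol in the median against 0.5 kcal/mol; these numbers are on the change of level alone, not on how true either level is.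

Here the gap moves by 0.2 kcal/mol, which is within the allowance of 1.2 kcal/mol; the order of the two holds, with the phenyl member the lower at B3LYP-D3(BJ)/def2-SVP as at B3LYP-D3(BJ)/def2-TZVP.

How often such an estimate holds was counted on some computed cases of the class; for further cases it may hold less often.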